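On the left of `c1cccc(-c2oc(nc2-c2cc([N+]([O-])=O)c(O)c([c:3]2)OC[CH:6]=[CH2:9])C)c1>>c1c(-c2oc(C)nc2-c2cc([N+](=O)[O-])c(O)c3[c:3]2[CH2:9][CH:6]CO3)cccc1`, the ring carbon C3 carries an open valence and no group of its own. One of its ring neighbours bears the oxazole, and the other bears the allyl chain through an ether oxygen. In that chain a methylene group joins the oxygen to C6, and C9 is the terminal alkene carbon. The hydroxyl and nitro groups sit further round the same ring.

Which bonds have to change? C9-C3 forms, and C9-C6 turns into a single bond. In the product the open valence sits on C6, and the new ring takes in the ether oxygen. The reaction is a six-membered ring closure by an aryl radical onto an allyl group.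

The forecaster reasoned that an aryl radical would be very reactive. It also reasoned that trading a weak pi bond for a strong sigma bond would release much energy. The transition state should therefore be early, with the forming C9-C3 bond long. The forecaster thought that the tether would add a cost. It reasoned that the allyl group would have to turn so that C9 could reach the radical orbital. Part of the barrier should be the price of that turning.

The forming bond comes out with a C9-C3 separation of 2.33 Å at the transition state, and the alkene carbons show C9-C6 at 1.34 Å in the transition state. The forecast of 2.30 Å for C9-C3 lay 0.03 Å too short. The alkene in the reactant has C9-C6 of length 1.32 Å at the path's start. The product has C9-C3 of length 1.51 Å in the path's last minimum and a C9-C6 distance of 1.48 Å at the product end of the path.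

Now the energies. The energies and structures rest on OrbMol v2 (a neural network potential). The scale is gas-phase electronic energy, from the reactant-side minimum. The climb comes out as a 4.4 kcal/mol barrier. The blind guess of 7.5 kcal/mol for the barrier came out 3.1 kcal/mol too high. The step as a whole has a -39.4 kcal/mol reaction energy, from one end of the path to the other. The path was traced from a single initial conformer. The potential imitates ωB97M-V with def2-TZVPD.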